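`C[C:9](C#N)=[N+:1]=[N-:7].C1COC([C:8]#[N:5])O1`

On the left, C9 of the diazo compound `C[C:9](C#N)=[N+:1]=[N-:7]` carries a methyl group and a cyano group, and its double bond runs to N1, with N7 as the terminal nitrogen. The other reactant, `C1COC([C:8]#[N:5])O1`, has C8-N5 as its cyano group, and C8 is bonded to a five-membered ring of three carbons and two oxygens, at the ring carbon that lies between the two oxygens. On the right stands `C[C@@:9]1(C#N)[N:1]=[N:7][N:5]=[C:8]1C1OCCO1`. As drawn, from left to right, this step is a 1,3-dipolar cycloaddition of a diazo compound to a cyano group.

The product is one molecule, built from both reactants with no atom lost. Its new ring has five atoms: C9, N1, N7, N5 and C8. Two bonds are new on the product side: C9-C8 forms between the two carbons, and N7-N5 forms between the two nitrogens. No link between atoms is gone entirely. C9-N1 drops to a single bond. The triple bond C8-N5 is drawn as a double bond in the product. N1 carries a formal plus charge and N7 a formal minus charge on the left; the product is drawn with none. C9 has three neighbours on the left and four on the right: the methyl group, the cyano group, N1 and C8, all different, and the product is drawn with one set handedness at that carbon.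

Both levels are run on one set of geometries, from B3LYP-D3(BJ)/def2-SVP; each reaction energy is taken between the separate, relaxed molecules of the two sides; all energies are electronic energies in the gas phase. For this step the calculation gives a reaction energy of -7.9 kcal/mol at M06-2X/def2-TZVP and of -13.3 kcal/mol at ωB97M-V/def2-TZVP; the shift is -5.4 kcal/mol. In this class, with 64 steps counted, the shift has its median at -4.5 kcal/mol; -5.3 kcal/mol to -3.9 kcal/mol holds eight of ten; this step is not among those counted; it lies under that span. Given a further step of the class, the reaction energy at ωB97M-V/def2-TZVP is estimated as the one at M06-2X/def2-TZVP less 4.5 kcal/mol, with a margin of 0.8 kcal/mol, as far as that span reaches from the median; what the margin covers is the shift's spread among the counted steps, not the error of either level. Worked on this step, -7.9 kcal/mol less 4.5 kcal/mol makes -12.4 kcal/mol, where ωB97M-V/def2-TZVP gives -13.3 kcal/mol; the difference, 0.9 kcal/mol, is outside the margin; the rule aside, 5.4 kcal/mol separates the value at M06-2X/def2-TZVP from the value at ωB97M-V/def2-TZVP.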